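We put the step on the board: `C/[N:8]=[N+:9](\C)[N-:5]C(=O)CC#N.Br[C:3]#[CH:7]>>C[N:8]1[N:9](C)[N:5](C(=O)CC#N)[C:3](Br)=[CH:7]1`.

The forecaster reasoned from the start that the two nitrogen ends of this chain would be unequal partners for the triple bond. The step drawn here, read from left to right, is a 1,3-dipolar cycloaddition of an azimine to an alkyne. Partner A is `C/[N:8]=[N+:9](\C)[N-:5]C(=O)CC#N`, which bears N5, N8 and N9, and partner B is `[CH:7]#[C:3]Br`, which bears C3 and C7.

Let us read the drawing slowly. N5 carries the acyl group, which ends in a cyano group, and N8 and N9 each carry a methyl group. The drawing puts a formal positive charge on N9 and a formal negative charge on N5. C3 carries the bromine and C7 carries a hydrogen. N8-C7 and N5-C3 must form, and they close a five-membered ring of N8, N9, N5, C3 and C7.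

Now we follow the forecaster along this chain. It reasoned that the acyl group would pull electron density out of N5 into the carbonyl. It expected N5 to be a weaker nucleophile, with the acyl group also getting in the way of the bromine on C3. To the forecaster, N8 should keep a localised lone pair and should face an open carbon at C7. The forecaster argued that bromine would polarise the triple bond and would make C7 the more electrophilic carbon. It concluded that N8-C7 would be the shorter bond at the transition state, and that N5-C3 would stay noticeably longer. It guessed a definite length for each of the two.

The barrier was a separate weighing. The forecaster reasoned that the frontier orbitals of an azimine would lie close to those of a simple alkyne. It expected bromine to activate the triple bond mildly. It thought the loss of conjugation between the acyl group and N5 would push the other way, and that bending the alkyne would do the same. It guessed a single figure for the climb from that balance.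

There remains the look of the transition state. The forecaster judged that the shorter bond would already be well formed there. It concluded that the transition state would be central overall.

Now we turn to the calculation, and energies are given in electronic energy at ωB97M-V/def2-TZVP//B3LYP-D3(BJ)/def2-SVP in the gas phase, unless something else is named, and a barrier is counted from the separated molecules. One figure for the climb is a 7.6 kcal/mol barrier in electronic energy above the separated molecules at B3LYP-D3(BJ)/def2-SVP in the gas phase. The climb that we keep comes to a 13.0 kcal/mol barrier in electronic energy above the separated molecules at ωB97M-V/def2-TZVP//B3LYP-D3(BJ)/def2-SVP in the gas phase. The blind forecast of 17.0 kcal/mol for the barrier in electronic energy above the separated molecules at ωB97M-V/def2-TZVP//B3LYP-D3(BJ)/def2-SVP in the gas phase was 4.0 kcal/mol too high.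

Where does the path end? For the whole step we write down a -62.1 kcal/mol reaction energy in electronic energy between the separate, relaxed molecules of the two sides at ωB97M-V/def2-TZVP//B3LYP-D3(BJ)/def2-SVP in the gas phase.

What do the separate partners bring to the meeting? We note the HOMO of partner A at -6.9 eV at B3LYP-D3(BJ)/def2-SVP and the LUMO of partner A at -2.3 eV at B3LYP-D3(BJ)/def2-SVP. Beside them go the HOMO of partner B at -7.4 eV at B3LYP-D3(BJ)/def2-SVP and the LUMO of partner B at 0.0 eV at B3LYP-D3(BJ)/def2-SVP. The gap from the HOMO of partner A to the LUMO of partner B at B3LYP-D3(BJ)/def2-SVP, 6.9 eV, is larger than the gap from the HOMO of partner B to the LUMO of partner A at B3LYP-D3(BJ)/def2-SVP, 5.2 eV.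

We ask next what it costs to bring the two into their transition-state shapes. The electronic distortion energy of partner A at B3LYP-D3(BJ)/def2-SVP in the gas phase, 8.6 kcal/mol, is smaller than that of partner B, 11.2 kcal/mol. Against that cost we set an electronic interaction energy of -12.3 kcal/mol between the two distorted partners at the transition state at B3LYP-D3(BJ)/def2-SVP in the gas phase.

Now the geometry of the saddle point. The optimised structure has an N8-C7 distance of 2.10 Å at the transition state. The forecast of 2.15 Å for N8-C7 was 0.05 Å too long, which counts as a hit. We go to the second new bond, where the same structure has an N5-C3 distance of 2.27 Å. The forecast of 2.35 Å for N5-C3 was 0.08 Å too long, which counts as a hit. The closed ring has an N8-C7 distance of 1.40 Å at the product end of the path and an N5-C3 distance of 1.44 Å.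

The charges are IAO charges and the bond orders are of Wiberg's kind, in the IAO basis, at B3LYP-D3(BJ)/def2-SVP. How far have the bonds come? Along the path the bonds change in one stage. The two new bonds show a bond order of 0.35 for N8-C7 at the transition state and a bond order of 0.25 for N5-C3. The bonds of the old skeleton show a bond order of 1.34 for N8-N9, a bond order of 2.46 for C7-C3 and a bond order of 1.25 for N9-N5. N8-C7 stands at 32% of its change in bond order, and N5-C3 stands at 25% of its change in bond order. The two forming bonds have made 29% of their change in bond order on average, with a synchronicity of 0.89 at the transition state. As to the look of the saddle point, the blind forecast that the transition state would be central does not hold: the transition state is early.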